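Notes from the drawing, `COC(=O)[C:1]#[N+:7][S-:2].CS[CH:5]=[CH2:8]>>COC(=O)[C:1]1=[N:7][S:2][C@H:5](SC)[CH2:8]1`: a methyl ester group sits on C1 through its carbonyl carbon, and a methylthio group sits on C5 through its sulfur. As drawn, from left to right, this step is a 1,3-dipolar cycloaddition of a nitrile sulfide to an alkene. The left side has two molecules. `COC(=O)[C:1]#[N+:7][S-:2]` is the nitrile sulfide: an open chain of C1, N7 and S2, with C1-N7 drawn triple, a formal plus charge on N7 and a formal minus charge on S2, which carries nothing else. `CS[CH:5]=[CH2:8]` is the alkene: C5 and C8 share the double bond, C5 has one hydrogen, and C8 is a methylene end with two hydrogens. The right side is one molecule, `COC(=O)[C:1]1=[N:7][S:2][C@H:5](SC)[CH2:8]1`, an uncharged five-membered ring of C1, N7, S2, C5 and C8. Two bonds form: C1-C8 joins the ester-bearing carbon to the methylene end, and S2-C5 joins the terminal sulfur to the carbon with the methylthio group. No bond between the labelled atoms is gone outright: C1-N7 is drawn double on the right side, and C8-C5 drops to a single bond. C5 is a stereocentre in the product, drawn as one configuration, with hydrogen, S2, C8 and the methylthio sulfur on it. By reaction energy is meant the difference between the separate, relaxed molecules of the two sides; all energies are electronic energies in the gas phase; only the level of the energy changes: the geometries are those of B3LYP-D3(BJ)/def2-SVP. At B3LYP-D3(BJ)/def2-SVP this step's reaction energy is -51.3 kcal/mol; at B3LYP-D3(BJ)/def2-TZVP it is -48.1 kcal/mol: a shift of +3.2 kcal/mol. In this class, with 792 steps counted, the median shift is +3.6 kcal/mol, with eight of ten between +2.7 kcal/mol and +4.7 kcal/mol; this step, one of those counted, lies inside that span. As to a further step of the class, add 3.6 kcal/mol to the value at B3LYP-D3(BJ)/def2-SVP, and the result estimates its reaction energy at B3LYP-D3(BJ)/def2-TZVP, with a margin of 1.1 kcal/mol, as far as that span reaches from the median; the margin is on the shift between the two levels alone, not on how accurate either level is. Applied to this step, the rule turns -51.3 kcal/mol into -47.7 kcal/mol (plus 3.6 kcal/mol), against -48.1 kcal/mol at B3LYP-D3(BJ)/def2-TZVP, a gap of 0.4 kcal/mol, inside the margin. B3LYP-D3(BJ)/def2-TZVP puts this step's reaction energy too high: on the same geometries ωB97M-V/def2-TZVP gives -59.8 kcal/mol.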